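Bonds to make and break in `CC[S+:7]([CH2:9][CH3:3])[CH-:8]c1ccoc1>>[CH2:3]=[CH2:9].CC[S:7][CH2:8]c1ccoc1`: H3-C8 forms, H3-C3 breaks, C9-S7 breaks, and C3-C9 rises to a double bond. Reading the left side atom by atom: S7 carries the formal plus charge and three carbon groups. One is a plain ethyl group, one is the ethyl arm made of C9 and C3, and the third is C8. C8 carries the formal minus charge and a five-membered ring with one oxygen. H3 sits on C3, the outer carbon of the arm. On the right, the former H3 is on C8, the arm has left as ethene, and both formal charges are gone.

How high is the saddle point of this step? What becomes of that number as the kind of energy changes? And from which minimum is it counted?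

The step drawn here, read from left to right, is an alpha',beta elimination of a free sulfonium ylide over five centres, the ylide carbon taking the beta hydrogen, giving an alkene and a sulfide.

Convention for these notes: energies are given in electronic energy at ωB97M-V/def2-TZVP//B3LYP-D3(BJ)/def2-SVP in the gas phase and a barrier is counted from the reactant at its lowest located minimum, unless something else is named. Bare electronic energy is the entry point, and the saddle point stands at a barrier of 24.7 kcal/mol at ωB97M-V/def2-TZVP//B3LYP-D3(BJ)/def2-SVP in the gas phase, in electronic energy, above the reactant at its lowest located minimum.

Now up the ladder of energy kinds. Including the zero-point term brings a barrier of 22.3 kcal/mol at ωB97M-V/def2-TZVP//B3LYP-D3(BJ)/def2-SVP in the gas phase, in electronic energy with zero-point energy, above the reactant at its lowest located minimum. Enthalpy gives a barrier of 21.8 kcal/mol at ωB97M-V/def2-TZVP//B3LYP-D3(BJ)/def2-SVP in the gas phase, in enthalpy, above the reactant at its lowest located minimum. The next rung is free energy, with a barrier of 22.9 kcal/mol at ωB97M-V/def2-TZVP//B3LYP-D3(BJ)/def2-SVP in the gas phase, in free energy (harmonic, 1 atm), above the reactant at its lowest located minimum. Treating the low modes differently gives a barrier of 22.7 kcal/mol at ωB97M-V/def2-TZVP//B3LYP-D3(BJ)/def2-SVP in the gas phase, in free energy (low modes after Grimme, 1 atm), above the reactant at its lowest located minimum.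

A standard state is the reference concentration or pressure at which each species is taken when its free energy is quoted. For the harmonic treatment, the other standard state brings a barrier of 22.9 kcal/mol at ωB97M-V/def2-TZVP//B3LYP-D3(BJ)/def2-SVP in the gas phase, in free energy (harmonic, 1 M), above the reactant at its lowest located minimum. For the low modes after Grimme, it brings a barrier of 22.7 kcal/mol at ωB97M-V/def2-TZVP//B3LYP-D3(BJ)/def2-SVP in the gas phase, in free energy (low modes after Grimme, 1 M), above the reactant at its lowest located minimum.

The same ladder can also be written as shifts. At B3LYP-D3(BJ)/def2-SVP in the gas phase, electronic energy with zero-point energy in place of electronic energy lowers the barrier, counted from the reactant at its lowest located minimum, by 2.4 kcal/mol. At B3LYP-D3(BJ)/def2-SVP in the gas phase, enthalpy in place of electronic energy lowers the barrier, counted from the reactant at its lowest located minimum, by 2.9 kcal/mol. At B3LYP-D3(BJ)/def2-SVP in the gas phase, free energy (harmonic, 1 atm) in place of electronic energy lowers the barrier, counted from the reactant at its lowest located minimum, by 1.8 kcal/mol. At B3LYP-D3(BJ)/def2-SVP in the gas phase, free energy (low modes after Grimme, 1 atm) in place of electronic energy lowers the barrier, counted from the reactant at its lowest located minimum, by 2.0 kcal/mol.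

Next, the zero of the count. Only one molecule stands on the left, so no complex of two partners comes into this. The path does have a minimum of its own at the reactant end, and that is a separate starting point. Taken from this end of the path, the step has a barrier of 21.0 kcal/mol at ωB97M-V/def2-TZVP//B3LYP-D3(BJ)/def2-SVP in the gas phase, in electronic energy, above the minimum at the reactant end of the path.

Last question: where does the step lead? The products are `C=C` and `CCSCc1ccoc1`. The step has a reaction energy of -25.6 kcal/mol at ωB97M-V/def2-TZVP//B3LYP-D3(BJ)/def2-SVP in the gas phase, in electronic energy, between the minima at the two ends of the path. The path shows a reaction energy of -27.1 kcal/mol at B3LYP-D3(BJ)/def2-SVP in the gas phase, in electronic energy, between the minima at the two ends of the path.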